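The forecaster's first thought on seeing `Clc1ccc([CH:7]=[N+:9]=[N-:5])cc1.C1CC1[C:4]#[CH:6]>>Clc1ccc([C@@H:7]2[N:9]=[N:5][CH:6]=[C:4]2C2CC2)cc1` would be that the diazo carbon C7 should be the strongest nucleophilic site on the board. The step drawn here, read from left to right, is a 1,3-dipolar cycloaddition of a diazo compound to an alkyne. Partner A is `[N-:5]=[N+:9]=[CH:7]c1ccc(Cl)cc1`, which bears N5, C7 and N9, and partner B is `[CH:6]#[C:4]C1CC1`, which bears C4 and C6.

Let us read the drawing slowly. C7 carries the chlorophenyl group and one hydrogen, C4 carries the cyclopropyl group, and C6 is the terminal alkyne carbon with its hydrogen. Two bonds form, C7-C4 and N5-C6, so the product closes a five-membered ring running C7, N9, N5, C6, C4. C7-N9 drops to a single bond, and the triple bond between C4 and C6 is drawn double on the product side.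

The forecaster judged diazo compounds to be among the more reactive dipoles. It expected the chlorophenyl group to stabilize the dipole modestly and to leave its nucleophilicity in place. The forecaster assumed the alkyne to be an unactivated partner. An electron-poor alkyne should then give a lower barrier, and a strongly deactivated case should give a higher one, with this pair expected in between. The forecaster reasoned that the complex of the two partners would add some binding that would have to be given back on the way up. The forecaster reasoned that two pi bonds would become two sigma bonds and that the step should release a great deal of energy. It concluded that the transition state would be early, with both forming bonds still long. The forecaster inferred that C7-C4 would be the shorter of the two at that point, since C7 should be the strongest nucleophilic site. It expected N5-C6 to lag and to stay longer.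

Now we turn to the calculation, and to the height of the climb. What follows is electronic energy at M06-2X/def2-TZVP on geometries from B3LYP-D3(BJ)/def2-SVP in the gas phase, with each barrier counted from the complex of the two partners, wherever nothing else is named. The calculation gives a barrier of 24.7 kcal/mol at M06-2X/def2-TZVP//B3LYP-D3(BJ)/def2-SVP in the gas phase, in electronic energy, above the complex of the two partners. The blind forecast of 17.5 kcal/mol for the barrier in electronic energy above the complex of the two partners at M06-2X/def2-TZVP//B3LYP-D3(BJ)/def2-SVP in the gas phase turned out 7.2 kcal/mol too low. The path runs in one stage, and the whole step comes to a reaction energy of -41.7 kcal/mol at M06-2X/def2-TZVP//B3LYP-D3(BJ)/def2-SVP in the gas phase, in electronic energy, between the minima at the two ends of the path.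

Next we ask about the frontier orbitals. On the board we write the HOMO of partner A at -5.7 eV at B3LYP-D3(BJ)/def2-SVP and the LUMO of partner A at -1.8 eV at B3LYP-D3(BJ)/def2-SVP. Beside them go the HOMO of partner B at -6.8 eV at B3LYP-D3(BJ)/def2-SVP and the LUMO of partner B at 0.9 eV at B3LYP-D3(BJ)/def2-SVP. The gap from the HOMO of partner A to the LUMO of partner B at B3LYP-D3(BJ)/def2-SVP, 6.6 eV, is larger than the gap from the HOMO of partner B to the LUMO of partner A at B3LYP-D3(BJ)/def2-SVP, 5.0 eV. One more convention goes up. Bond orders are Wiberg bond orders in the IAO basis and charges are IAO charges, at B3LYP-D3(BJ)/def2-SVP. Charge passes between the partners at the saddle point, where partner A has given up 0.07 e of charge at the transition state and partner B has taken up 0.07 e of charge at the transition state.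

Now the new carbon-carbon contact, which we read from the optimised structure. Here we find C7-C4 at 2.28 Å at the transition state. The forecast of 2.24 Å for C7-C4 turned out 0.04 Å too short, which counts as a hit. We mark the end of that bond's journey as well, C7-C4 at 1.51 Å at the product end of the path. The carbon-nitrogen contact comes next, and the saddle point has N5-C6 at 2.22 Å at the transition state. The forecast of 2.52 Å for N5-C6 turned out 0.30 Å too long. Its companion value on the board is N5-C6 at 1.42 Å at the product end of the path. The guess that C7-C4 would be the shorter of the two forming bonds at the transition state did not hold.

The two forming bonds show a C7-C4 bond order of 0.28 at the transition state and an N5-C6 bond order of 0.30. Among the bonds already present in the partners, the structure has a C7-N9 bond order of 1.26, a C4-C6 bond order of 2.52 and an N5-N9 bond order of 2.27. C7-C4 has made 29% of its change in bond order, and N5-C6 has made 27% of its change in bond order. C7-C4 and N5-C6 are about equally far along at the transition state, with a synchronicity of 0.96 at the transition state. On average the two forming bonds stand at 28% of their change in bond order at the transition state. As for where the saddle point stands on the path, the blind forecast that the transition state would be early holds: this is an early transition state.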